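Let us read what sits on the reacting atoms in `O=c1o[cH:2][cH:9][cH:8][cH:1]1.N#CC[CH:4]=[CH2:3]>>N#CC[C@@H:4]1[C@@H:2]2OC(=O)[C@@H:1]([CH:8]=[CH:9]2)[CH2:3]1`. In the first molecule, C2 carries the ring oxygen and C1 is bonded to the carbonyl carbon. In the second molecule, C4 bears a methylene that carries the cyano group, and C3 is a methylene end.

As drawn, from left to right, this step is a Diels-Alder reaction of a 2-pyrone with an alkene.

As drawn, C1-C3 forms and C2-C4 forms. C8-C9 rises to a double bond. C1-C8 drops to a single bond, C9-C2 drops to a single bond, and C3-C4 drops to a single bond.

What should all this cost us? The forecaster reasoned that the cyano group would exert only a weak pull on the double bond. It concluded that the alkene would behave much like a simple terminal olefin. The forecaster argued that the delocalization of the pyrone ring would have to be disrupted on the way up, and that this cost should push the barrier upward. For the overall energy, the forecaster expected two pi bonds to become two sigma bonds with a strong release of energy. It reasoned that the bridged lactone and the lost delocalization would reduce that driving force, while the step should stay downhill.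

Let us fix our terms: unless the sentence names something else, read every energy as electronic energy at ωB97M-V/def2-TZVP on geometries from B3LYP-D3(BJ)/def2-SVP in the gas phase and every barrier as measured from the separated molecules.

The climb to the saddle point comes out as a 20.8 kcal/mol barrier at ωB97M-V/def2-TZVP//B3LYP-D3(BJ)/def2-SVP in the gas phase, in electronic energy, above the separated molecules. The blind forecast of 27.0 kcal/mol for the barrier in electronic energy above the separated molecules at ωB97M-V/def2-TZVP//B3LYP-D3(BJ)/def2-SVP in the gas phase lies 6.2 kcal/mol over the calculated value.

Now we walk through the kinds of energy for this one saddle point. We begin with zero-point energy, which gives a 22.4 kcal/mol barrier at ωB97M-V/def2-TZVP//B3LYP-D3(BJ)/def2-SVP in the gas phase, in electronic energy with zero-point energy, above the separated molecules. Enthalpy comes next, at a 21.6 kcal/mol barrier at ωB97M-V/def2-TZVP//B3LYP-D3(BJ)/def2-SVP in the gas phase, in enthalpy, above the separated molecules.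

The free energy of activation is the difference in Gibbs free energy between the saddle point and the separated molecules, at a given temperature and standard state. The calculation has a 35.7 kcal/mol barrier at ωB97M-V/def2-TZVP//B3LYP-D3(BJ)/def2-SVP in the gas phase, in free energy (harmonic, 1 atm), above the separated molecules. Treating the low modes after Grimme gives a 36.2 kcal/mol barrier at ωB97M-V/def2-TZVP//B3LYP-D3(BJ)/def2-SVP in the gas phase, in free energy (low modes after Grimme, 1 atm), above the separated molecules. A change of standard state gives a 33.8 kcal/mol barrier at ωB97M-V/def2-TZVP//B3LYP-D3(BJ)/def2-SVP in the gas phase, in free energy (harmonic, 1 M), above the separated molecules. Applied to the Grimme treatment, the same change gives a 34.3 kcal/mol barrier at ωB97M-V/def2-TZVP//B3LYP-D3(BJ)/def2-SVP in the gas phase, in free energy (low modes after Grimme, 1 M), above the separated molecules.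

Where does the step lead us?

The step ends with a reaction energy of -23.9 kcal/mol at ωB97M-V/def2-TZVP//B3LYP-D3(BJ)/def2-SVP in the gas phase, in electronic energy, between the minima at the two ends of the path. Its two minima also show a reaction energy of -16.9 kcal/mol at B3LYP-D3(BJ)/def2-SVP in the gas phase, in electronic energy, between the minima at the two ends of the path. Its separate molecules show a reaction energy of -31.5 kcal/mol at ωB97M-V/def2-TZVP//B3LYP-D3(BJ)/def2-SVP in the gas phase, in electronic energy, between the separate, relaxed molecules of the two sides. The blind forecast of -13.0 kcal/mol for the reaction energy in electronic energy between the separate, relaxed molecules of the two sides at ωB97M-V/def2-TZVP//B3LYP-D3(BJ)/def2-SVP in the gas phase lies 18.5 kcal/mol over the calculated value.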